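`C=C[C:1]#[N+:7][O-:3].CC/[CH:5]=[N:9]/C`

A single group separates the two reactions: the substituent on C1 is vinyl in one member and methyl in the other. The vinyl member is drawn as `C=C[C:1]#[N+:7][O-:3].CC/[CH:5]=[N:9]/C>>C=C[C:1]1=[N:7][O:3][C@@H:5](CC)[N:9]1C`. The methyl member starts from `C[C:1]#[N+:7][O-:3]` and the same imine, `CC/[CH:5]=[N:9]/C`, and ends in `CC[C@@H:5]1[O:3][N:7]=[C:1](C)[N:9]1C`. In both, C1 is bonded to N7 and N7 to O3 in one molecule, while C5 and N9 make up the double bond of the imine. Two bonds form, C1-N9 and O3-C5, and a ring of five atoms closes. N9-C5 drops to a single bond, and C1-N7 is drawn triple on one side and double on the other. The varied group sits directly on C1, an atom that gains a bond, and it stays outside the new ring. The double bond of the vinyl group is drawn alike on both sides.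

Three questions are open. How high is the barrier with each group? How far have the new bonds come at each transition state? Where does each step end?

What follows is electronic energy at ωB97M-V/def2-TZVP on geometries from B3LYP-D3(BJ)/def2-SVP in the gas phase, with each barrier counted from the separated molecules, wherever nothing else is named. With the group on C1 exchanged, from the vinyl member to the methyl member the barrier in electronic energy above the separated molecules at ωB97M-V/def2-TZVP//B3LYP-D3(BJ)/def2-SVP in the gas phase goes up by 2.2 kcal/mol, from 9.5 kcal/mol to 11.7 kcal/mol.

Now the transition states, where the reacting atoms form a ring of five atoms in each member. Bond orders are Wiberg bond orders in the IAO basis, at B3LYP-D3(BJ)/def2-SVP. On the position along the path, the transition state is early in both members. The varied group stands on C1. The bond to ask about next is C1-N9, and then O3-C5. Has the exchange on C1 altered how far C1-N9 has come, and how far O3-C5? The two members are about the same in the mean share of their change in bond order that the two forming bonds have made, the share of its change in bond order that C1-N9 has made and the share of its change in bond order that O3-C5 has made, all at the transition state. What differs is how evenly the two forming bonds change: the synchronicity at the transition state of the vinyl member, 0.68, is smaller than that at the transition state of the methyl member, 0.77.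

Each path then ends in its product ring, and the two ends stand side by side: the reaction energy in electronic energy between the separate, relaxed molecules of the two sides at ωB97M-V/def2-TZVP//B3LYP-D3(BJ)/def2-SVP in the gas phase for the vinyl member, -44.9 kcal/mol, is higher than that for the methyl member, -46.6 kcal/mol. A second comparison of the barriers uses the geometry's own method: the barrier in electronic energy above the separated molecules at B3LYP-D3(BJ)/def2-SVP in the gas phase for the vinyl member, 5.6 kcal/mol, is lower than that for the methyl member, 8.7 kcal/mol.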